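The reaction as drawn is `s1c2c(NCc3c(cccc3C)C)nc[n:4]c2c(C)c1.[CH3:8][Cl:3]>>[n+:4]1(cnc(NCc2c(C)cccc2C)c2scc(C)c21)[CH3:8].[Cl-:3]`. N4 sits in a six-membered ring, between a ring carbon bearing one hydrogen and a fusion carbon shared with the five-membered sulfur ring. That fusion carbon is bonded to the ring carbon that carries a methyl group. Across the six-membered ring from N4 stands the carbon bearing the amino group, whose nitrogen carries a benzyl group with two methyl groups on its ring. C8 carries three hydrogens and Cl3.

Which bonds change? N4-C8 forms and C8-Cl3 breaks. The neutral reactants give a cation with a positive N4 and a chloride ion.

What happens here is an SN2 attack on an alkyl halide by a pyridine-type ring nitrogen.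

What would one expect from these structures? The forecaster reasoned that only attraction between the separating ions would help the developing charges. It expected this to push the barrier up. The forecaster thought the lone pair of the amino nitrogen should push density onto N4 and lower the barrier. The forecaster judged the methyl group near N4 to carry only a small penalty. The forecaster pictured a late transition state. It expected C8-Cl3 to be strongly stretched there and N4-C8 to be clearly longer than in the product.

How long are the two bonds? The computation shows C8-Cl3 measuring 1.79 Å at the path's start. Next comes 1.90 Å for N4-C8 and 2.36 Å for C8-Cl3 at the saddle point, and then N4-C8 measuring 1.47 Å at the product end. On the forming bond: the blind forecast of 1.93 Å for N4-C8 in the transition state lay 0.03 Å too long. The guess of 2.38 Å for C8-Cl3 ended up 0.02 Å too long.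

How much bonding do the two bonds carry at the transition state? Wiberg bond orders and charges stem from GFN2-xTB. The computed structure has a bond order of 0.44 for N4-C8 in the transition state and a bond order of 0.47 for C8-Cl3.

Which molecule gives charge, and which takes it? The substrate has given up charge at the saddle point, and the chloromethane has taken up charge at the transition state.

What is the barrier? Numbers mean gas-phase electronic energy, counted from the partners' complex, save where noted. Both geometries and energies rest on the neural network potential OrbMol v2. The step carries a 34.8 kcal/mol barrier. The blind forecast of 27.0 kcal/mol for the barrier proved 7.8 kcal/mol too low. The path began from one starting conformer. The potential stands in for ωB97M-V/def2-TZVPD.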